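What sits at the reacting atoms? In methanol, `[CH3:9][OH:3]`, C9 bears O3, H9 and two further hydrogens, and O3 bears H3. In the imine `C/[N:5]=[CH:1]/C1CC1`, a double bond joins N5 and C1; N5 carries a methyl group, and C1 carries a cyclopropyl group and one hydrogen.

What stands on the other side? The first product, `[CH2:9]=[O:3]`, is formaldehyde, with a double bond between C9 and O3. The second, `C[NH:5][CH2:1]C1CC1`, is an amine in which N5 bears the former H3 and C1 bears the former H9.

The step drawn here, read from left to right, is an uncatalysed transfer of two hydrogens from an alcohol to an imine.

Which bonds are new, and which are gone? H9 passes from C9 to C1: H9-C9 breaks and H9-C1 forms. H3 passes from O3 to N5: O3-H3 breaks and H3-N5 forms. C9-O3 rises to a double bond, and C1-N5 drops to a single bond.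

The energies are electronic, in the gas phase; one set of geometries, optimised at B3LYP-D3(BJ)/def2-SVP, serves both levels; by reaction energy is meant the difference between the separate, relaxed molecules of the two sides.

This step's reaction energy is 1.9 kcal/mol at B3LYP-D3(BJ)/def2-SVP and 3.3 kcal/mol at ωB97M-V/def2-TZVP; that is a shift of +1.4 kcal/mol.

In this class, with 168 steps counted, the shift has a median of +1.7 kcal/mol, eight of ten from +0.2 kcal/mol to +2.8 kcal/mol; this step, one of those counted, lies inside that span.

As to a further step of the class, the reaction energy at ωB97M-V/def2-TZVP is estimated as the one at B3LYP-D3(BJ)/def2-SVP plus 1.7 kcal/mol; 1.5 kcal/mol is the margin (how far that span reaches from its median); the margin is on the shift between the two levels alone, not on how accurate either level is.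

Worked on this step, 1.9 kcal/mol plus 1.7 kcal/mol makes 3.6 kcal/mol, against 3.3 kcal/mol at ωB97M-V/def2-TZVP, 0.3 kcal/mol away, inside the margin.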